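The drawing puts a methyl group on one alkene carbon and a silicon-bearing methylene group on the other: `C/[CH:2]=[CH:7]/[CH2:6][SiH2:5]c1ccco1>>C[C@@H:2]([CH:7]=[CH2:6])[SiH2:5]c1ccco1`. The step drawn here, read from left to right, is a 1,3-silyl shift of an allylsilane.

In the reactant, the carbon chain runs from the methyl group through C2 and C7 to C6. C2 and C7 are the two alkene carbons, and each bears one hydrogen. C2 carries the methyl group, and C7 carries C6. The double bond is drawn trans, with the methyl group and C6 on opposite sides of it. C6 bears two hydrogens and is bonded to Si5. Si5 has four bonds: two to hydrogen, one to C6 and one to a furan ring. That ring has five ring atoms, four carbons and one oxygen, and silicon is bonded to a ring carbon next to the oxygen. The furan ring and the two hydrogens remain on Si5 in the product, and the methyl group remains on C2.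

Four bonds change, all of them among Si5 and the three carbons C2, C7 and C6. Si5-C6 breaks. Si5-C2 forms. C7-C2 drops to a single bond. C6-C7 rises to a double bond. Each hydrogen remains on the atom that bears it in the reactant.

The product has a new double bond at the end of the chain, with C6 as its methylene end. C2 now bears a methyl group, a hydrogen, silicon and C7. Those are four different groups, and the drawing gives C2 one defined configuration.

Counted from the reactant at its lowest located minimum; in this class one molecule passes through the saddle point; all at B3LYP-D3(BJ)/def2-SVP in the gas phase, the geometries and harmonic frequencies too. Vibrations keep half a quantum each even at absolute zero: the zero-point energy; its change on the way to the saddle point goes into the barrier. This reaction's barrier: 49.0 kcal/mol in electronic energy, 48.1 kcal/mol with zero-point energy; the correction is -0.9 kcal/mol. Over 145 counted reactions of the class: a median of -1.1 kcal/mol, -1.3 kcal/mol to -0.9 kcal/mol for four in five. What to try on a further reaction of the class: take off 1.1 kcal/mol, allow a margin of 0.2 kcal/mol; at least four cases in five stayed inside that. Here: 47.9 kcal/mol with the median correction, 48.1 kcal/mol by the calculation: 0.2 kcal/mol apart, inside the margin.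

How often such an estimate holds was counted on some computed cases of the class; for further cases it may hold less often.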